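How close did a forecast made from the structures alone come to the calculated barrier and transition state?

Start with what the forecaster could see, and what it could not: the calculation's numbers stayed hidden from it. It saw the level, the medium, the bonds that change and this drawing: `COC[C@H:7](C)[OH:9].C[CH:6]=[O:5]>>COC[C:7](C)=[O:9].C[CH2:6][OH:5]`. Read the drawing with me. C7 bears H7, a methyl group, a methoxymethyl group and the hydroxyl group made of O9 and H9. C6 bears a methyl group and is double-bonded to O5. H7-C7 and O9-H9 break, and H7-C6 and H9-O5 form. C7-O9 rises to a double bond and C6-O5 drops to a single bond.

The step drawn here, read from left to right, is an uncatalysed transfer of two hydrogens from an alcohol to a carbonyl group.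

Partner A is `COC[C@H:7](C)[OH:9]`, which bears H9, C7, H7 and O9, and partner B is `C[CH:6]=[O:5]`, which bears O5 and C6.

The forecaster reasoned that the two hydrogens would travel in one cyclic transition state. It argued that the step should be costly because no metal or acid would be there to polarise the carbonyl. The forecaster thought that the methoxymethyl group would make C7 a somewhat poorer hydride donor. It judged that the two sides would lie close in energy and that the arrangement would look symmetric. The forecaster concluded that the transition state should be central. It reasoned that H7 should sit roughly midway between C7 and C6. The forecaster thought that H9 would be shared between the two oxygens and that it would lean toward O5. It concluded with one figure for the barrier and one distance each for H7-C6 and H9-O5.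

Now let us turn to the calculation. The optimised saddle point has a single imaginary frequency of 1454i cm-1. Within that motion, H9-O5 makes up 32% of the stretching of the four forming and breaking bonds in the imaginary mode, and O9-H9 makes up 31% of the stretching of the four forming and breaking bonds in the imaginary mode.

Next, the geometry. For the new bond to C6, the calculation shows an H7-C6 distance of 1.11 Å at the product end of the path and an H7-C6 distance of 1.33 Å at the transition state. The forecast of 1.35 Å for H7-C6 was 0.02 Å too long, which counts as a hit.

The new bond to O5 has an H9-O5 distance of 0.98 Å at the product end of the path and an H9-O5 distance of 1.20 Å at the transition state. The forecast of 1.20 Å for H9-O5 was exactly right, which counts as a hit.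

The two breaking bonds begin at an H7-C7 distance of 1.11 Å at the reactant end of the path and an O9-H9 distance of 0.97 Å. Their computed values at the saddle point are an H7-C7 distance of 1.34 Å at the transition state and an O9-H9 distance of 1.19 Å.

How far along is each bond? To answer that we need a definition: by bond order is meant the Wiberg bond order in the IAO basis, by charge the IAO charge, at B3LYP-D3(BJ)/def2-SVP. Comparing the forming pair, the bond order of H7-C6 at the transition state, 0.47, and that of H9-O5, 0.43, are about the same. For the breaking pair, the bond order of H7-C7 at the transition state, 0.45, and that of O9-H9, 0.44, are about the same. The two carbon-oxygen bonds show a C7-O9 bond order of 1.28 at the transition state and a C6-O5 bond order of 1.31. On average the four forming and breaking bonds stand at 51% of their change in bond order. The blind forecast that the transition state would be central holds: the transition state is central.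

Between the two molecules, partner A has given up 0.21 e of charge at the transition state, and partner B has taken up 0.21 e of charge at the transition state.

Last comes the height of the climb. What follows is electronic energy at ωB97M-V/def2-TZVP on geometries from B3LYP-D3(BJ)/def2-SVP in the gas phase wherever nothing else is named, with each barrier counted from the separated molecules. The step as drawn has a 0.4 kcal/mol reaction energy in electronic energy between the separate, relaxed molecules of the two sides at ωB97M-V/def2-TZVP//B3LYP-D3(BJ)/def2-SVP in the gas phase.

The barrier can also be split into its parts. The 48.6 kcal/mol of electronic energy to distort partner A, the 15.3 kcal/mol of electronic energy to distort partner B and the electronic interaction energy of -44.2 kcal/mol between them add up to the barrier of 19.7 kcal/mol in electronic energy above the separated molecules at B3LYP-D3(BJ)/def2-SVP in the gas phase. The electronic distortion energy of partner B at B3LYP-D3(BJ)/def2-SVP in the gas phase, 15.3 kcal/mol, is smaller than that of partner A, 48.6 kcal/mol.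

A continuum medium is one further test. Going from the gas phase to a conductor-like polarizable continuum model of acetonitrile at B3LYP-D3(BJ)/def2-SVP, in electronic energy, raises the barrier, counted from the separated molecules, by 1.6 kcal/mol.

Now compare the methods. On the geometries optimised at B3LYP-D3(BJ)/def2-SVP, the saddle point's and those of the minima on both sides, the barrier in electronic energy above the separated molecules in the gas phase comes to 19.7 kcal/mol at B3LYP-D3(BJ)/def2-SVP, 24.5 kcal/mol at B3LYP-D3(BJ)/def2-TZVP, 26.2 kcal/mol at M06-2X/6-31G(d), 23.2 kcal/mol at ωB97X-D/def2-SVP and 28.6 kcal/mol at ωB97M-V/def2-TZVP. The blind forecast of 34.0 kcal/mol for the barrier in electronic energy above the separated molecules at ωB97M-V/def2-TZVP//B3LYP-D3(BJ)/def2-SVP in the gas phase was 5.4 kcal/mol too high.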